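Take the step as drawn, `N#C[C:2]1=[C:5](c2ccc([N+](=O)[O-])cc2)[C@H:9]2O[C@@H:6]1[CH:4]=[CH:3]2>>N#C[C:2]#[C:5]c1ccc([N+](=O)[O-])cc1.o1[cH:9][cH:3][cH:4][cH:6]1`, and the bonds that have to break are C9-C5 and C6-C2, while no bond forms between atoms that were apart.

The step drawn here, read from left to right, is a retro-Diels-Alder loss of an alkyne from a 7-oxanorbornadiene to a furan.

The reactant is one bicyclic molecule. C9 and C6 are its two bridgehead carbons, each bearing one hydrogen, and three bridges join them. The ring oxygen is the first bridge, bonded to both C9 and C6. The second bridge is the pair C3 and C4, joined by a double bond, with one hydrogen on each carbon. The third is the pair C5 and C2, also joined by a double bond, and neither of these two carbons bears hydrogen. C5 carries a phenyl ring with a nitro group para to the point of attachment, and C2 carries a cyano group. The two ends of this double bond therefore differ. C5 is bonded to C9, and C2 is bonded to C6. The carbons alone make up a six-membered ring: C9, C3, C4, C6, C2 and C5. The oxygen bridge divides it into two five-membered rings, one through C3 and C4, the other through C5 and C2.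

Breaking C9-C5 and C6-C2 parts the molecule into two. In the ring through C3 and C4, C9-C3 rises to a double bond, C4-C6 rises to a double bond, and C3-C4 drops to a single bond. C2-C5 rises to a triple bond. The new furan ring holds the oxygen, C9, C3, C4 and C6, with one hydrogen on each carbon. The new alkyne has the cyano group on C2 and the nitrophenyl ring on C5. The nitro group, with its formal charges on nitrogen and oxygen, stands unchanged, and so does the cyano group.

B3LYP-D3(BJ)/def2-SVP for energies, geometries and harmonic frequencies alike, an ideal gas at 298.15 K and 1 atm; in this class one molecule passes through the saddle point, and barriers count from the reactant at its lowest located minimum.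

The Gibbs free energy of activation is the electronic barrier plus the changes in zero-point energy and thermal enthalpy, plus the entropy term, which is minus the temperature times the change in entropy.

33.4 kcal/mol in electronic energy, 29.7 kcal/mol in free energy: a correction of -3.7 kcal/mol.

By itself the entropy term is -1.9 kcal/mol: on one molecule's way to the saddle point, translation and nearly all rotation stay as they were.

196 reactions counted for the class: a median correction of -3.8 kcal/mol, four in five between -4.4 kcal/mol and -3.0 kcal/mol; here it lies inside that range.

For a further reaction of the class: its electronic barrier less 3.8 kcal/mol, margin 0.8 kcal/mol: enough in at least four of five counted reactions.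

33.4 kcal/mol less 3.8 kcal/mol leaves 29.6 kcal/mol; computed: 29.7 kcal/mol; the gap, 0.1 kcal/mol, lies inside the margin.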